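Bonds made and broken, read off `COC(=O)[N:9]=[N+:7]=[N-:5].CC(C)C[C:4]#[CH:2]>>COC(=O)[n:9]1[n:7][n:5][cH:2][c:4]1CC(C)C`: N9-C4 forms and N5-C2 forms. Those are the two new bonds, and I mark no drawn bond as lost. N9 carries the ester group. C4 carries the alkyl group, and C2 carries a hydrogen. N9, N7 and N5 stay a chain, and C4 stays joined to C2. The product is a five-membered ring as drawn.

As drawn, from left to right, this step is a 1,3-dipolar cycloaddition of an azide to an alkyne.

Now the path. The saddle point and the minima on both sides were optimised at B3LYP-D3(BJ)/def2-SVP, and every other level here is a single point on those geometries. At the saddle point, the reacting atoms form a ring of five atoms. How high is the barrier? What does each single point give for it? And how far does each one stand from the geometry's own level?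

One convention comes ahead of any energy: here the level is B3LYP-D3(BJ)/def2-SVP in the gas phase, energies are told in electronic energy and a barrier is measured from the separated molecules, save where something else is named. My starting entry is a 12.5 kcal/mol barrier above the separated molecules, in electronic energy at B3LYP-D3(BJ)/def2-SVP in the gas phase.

I take the single points one functional after another. The opening entry is a 17.5 kcal/mol barrier above the separated molecules, in electronic energy at B3LYP/6-31G(d)//B3LYP-D3(BJ)/def2-SVP in the gas phase. The next level brings a 20.2 kcal/mol barrier above the separated molecules, in electronic energy at M06-2X/6-311+G(d,p)//B3LYP-D3(BJ)/def2-SVP in the gas phase. Then comes a pair with one functional and two basis sets. I write down a 17.3 kcal/mol barrier above the separated molecules, in electronic energy at ωB97X-D/def2-SVP//B3LYP-D3(BJ)/def2-SVP in the gas phase. Its partner has a 19.4 kcal/mol barrier above the separated molecules, in electronic energy at ωB97X-D/6-311+G(d,p)//B3LYP-D3(BJ)/def2-SVP in the gas phase. I close the barriers with a 20.0 kcal/mol barrier above the separated molecules, in electronic energy at ωB97M-V/def2-TZVP//B3LYP-D3(BJ)/def2-SVP in the gas phase.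

Now the far end of the path. Where do the products lie against the reactants? I begin with a reaction energy that comes to -68.4 kcal/mol between the separate, relaxed molecules of the two sides, in electronic energy at B3LYP-D3(BJ)/def2-SVP in the gas phase. Next I note a reaction energy that comes to -63.5 kcal/mol between the separate, relaxed molecules of the two sides, in electronic energy at B3LYP/6-31G(d)//B3LYP-D3(BJ)/def2-SVP in the gas phase. The third entry is a reaction energy that comes to -66.2 kcal/mol between the separate, relaxed molecules of the two sides, in electronic energy at M06-2X/6-311+G(d,p)//B3LYP-D3(BJ)/def2-SVP in the gas phase. The pair again: I have a reaction energy that comes to -74.3 kcal/mol between the separate, relaxed molecules of the two sides, in electronic energy at ωB97X-D/def2-SVP//B3LYP-D3(BJ)/def2-SVP in the gas phase. Beside it stands a reaction energy that comes to -68.1 kcal/mol between the separate, relaxed molecules of the two sides, in electronic energy at ωB97X-D/6-311+G(d,p)//B3LYP-D3(BJ)/def2-SVP in the gas phase. The final entry is a reaction energy that comes to -67.0 kcal/mol between the separate, relaxed molecules of the two sides, in electronic energy at ωB97M-V/def2-TZVP//B3LYP-D3(BJ)/def2-SVP in the gas phase.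

Back to the barrier, and to the shifts. I keep the order I used.

With B3LYP-D3(BJ)/def2-SVP as the reference, B3LYP/6-31G(d)//B3LYP-D3(BJ)/def2-SVP gives a barrier, counted from the separated molecules, that is 5.0 kcal/mol higher, in electronic energy in the gas phase.

On to the second level.

With B3LYP-D3(BJ)/def2-SVP as the reference, M06-2X/6-311+G(d,p)//B3LYP-D3(BJ)/def2-SVP gives a barrier, counted from the separated molecules, that is 7.7 kcal/mol higher, in electronic energy in the gas phase.

Now the pair, one basis set and then the other.

With B3LYP-D3(BJ)/def2-SVP as the reference, ωB97X-D/def2-SVP//B3LYP-D3(BJ)/def2-SVP gives a barrier, counted from the separated molecules, that is 4.8 kcal/mol higher, in electronic energy in the gas phase.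

Its partner comes next.

With B3LYP-D3(BJ)/def2-SVP as the reference, ωB97X-D/6-311+G(d,p)//B3LYP-D3(BJ)/def2-SVP gives a barrier, counted from the separated molecules, that is 6.9 kcal/mol higher, in electronic energy in the gas phase.

One level remains.

With B3LYP-D3(BJ)/def2-SVP as the reference, ωB97M-V/def2-TZVP//B3LYP-D3(BJ)/def2-SVP gives a barrier, counted from the separated molecules, that is 7.5 kcal/mol higher, in electronic energy in the gas phase.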